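`CO[C:11](=[CH2:2])/[CH:6]=[CH:1]\[CH:4]=[CH:5]/[CH2:3]C(F)(F)F`

A methoxy group sits on C11, which also carries the methylene end C2 through a double bond. At the far end of the chain, C3 bears a trifluoromethyl group and H3. The reaction as drawn is `CO[C:11](=[CH2:2])/[CH:6]=[CH:1]\[CH:4]=[CH:5]/[CH2:3]C(F)(F)F>>CO/[C:11]([CH3:2])=[CH:6]/[CH:1]=[CH:4]\[CH:5]=[CH:3]\C(F)(F)F`.

As drawn, from left to right, this step is a [1,7]-sigmatropic hydrogen shift.

H3 leaves C3 and lands on C2, so the H3-C3 bond breaks and the H3-C2 bond forms. C11-C2 drops to a single bond, C1-C6 drops to a single bond and C5-C4 drops to a single bond. C6-C11 rises to a double bond, C4-C1 rises to a double bond and C3-C5 rises to a double bond.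

How high should the climb be? The forecaster reasoned that the inner cis double bond would make a coiled transition state easy to reach. The forecaster argued that the methoxy group would make C2 a good acceptor of the hydrogen. The forecaster argued that the trifluoromethyl group would loosen the bond to H3. Both effects should lower the barrier against that of an unsubstituted triene.

And the energy of the step? The product would trade a terminal methylene enol ether for an internal, more substituted one. The forecaster judged that gain favourable, along with what it mistook for a longer conjugated chain (reactant and product are both conjugated trienes), but it thought a trifluoromethyl group on a double bond would give some of that back. The step was expected to run downhill.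

What does the calculation say about the climb? Unless something else is named, an energy here is an electronic energy at ωB97M-V/def2-TZVP on geometries from B3LYP-D3(BJ)/def2-SVP in the gas phase, and a barrier is counted from the reactant at its lowest located minimum. The calculation finds a 27.2 kcal/mol barrier in electronic energy above the reactant at its lowest located minimum at ωB97M-V/def2-TZVP//B3LYP-D3(BJ)/def2-SVP in the gas phase. The blind forecast of 24.0 kcal/mol for the barrier in electronic energy above the reactant at its lowest located minimum at ωB97M-V/def2-TZVP//B3LYP-D3(BJ)/def2-SVP in the gas phase came out 3.2 kcal/mol too low.

What becomes of that number as the kind of energy changes? The first correction leaves a 24.1 kcal/mol barrier in electronic energy with zero-point energy above the reactant at its lowest located minimum at ωB97M-V/def2-TZVP//B3LYP-D3(BJ)/def2-SVP in the gas phase. The enthalpy of activation is the difference in enthalpy between the saddle point and the reactant, with zero-point and thermal energy counted in. Next in line comes a 23.4 kcal/mol barrier in enthalpy above the reactant at its lowest located minimum at ωB97M-V/def2-TZVP//B3LYP-D3(BJ)/def2-SVP in the gas phase. One term further stands a 25.8 kcal/mol barrier in free energy (harmonic, 1 atm) above the reactant at its lowest located minimum at ωB97M-V/def2-TZVP//B3LYP-D3(BJ)/def2-SVP in the gas phase. A new treatment of the low modes yields a 25.0 kcal/mol barrier in free energy (low modes after Grimme, 1 atm) above the reactant at its lowest located minimum at ωB97M-V/def2-TZVP//B3LYP-D3(BJ)/def2-SVP in the gas phase. The standard state comes at the end of the line, with a 25.8 kcal/mol barrier in free energy (harmonic, 1 M) above the reactant at its lowest located minimum at ωB97M-V/def2-TZVP//B3LYP-D3(BJ)/def2-SVP in the gas phase and a 25.0 kcal/mol barrier in free energy (low modes after Grimme, 1 M) above the reactant at its lowest located minimum at ωB97M-V/def2-TZVP//B3LYP-D3(BJ)/def2-SVP in the gas phase.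

Where does the step lead? The path closes on a 3.5 kcal/mol reaction energy in electronic energy between the minima at the two ends of the path at ωB97M-V/def2-TZVP//B3LYP-D3(BJ)/def2-SVP in the gas phase. It also shows a 0.6 kcal/mol reaction energy in electronic energy between the minima at the two ends of the path at B3LYP-D3(BJ)/def2-SVP in the gas phase. The step carries a -3.6 kcal/mol reaction energy in electronic energy between the separate, relaxed molecules of the two sides at ωB97M-V/def2-TZVP//B3LYP-D3(BJ)/def2-SVP in the gas phase. The blind forecast of -6.0 kcal/mol for the reaction energy in electronic energy between the separate, relaxed molecules of the two sides at ωB97M-V/def2-TZVP//B3LYP-D3(BJ)/def2-SVP in the gas phase came out 2.4 kcal/mol too low.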